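The bonds to be made in `COC/[CH:5]=[CH:2]/[CH:9]=[CH2:6].C/[CH:4]=[CH:7]/[N+](=O)[O-]>>COC[C@H:5]1[CH:2]=[CH:9][CH2:6][C@H:7]([N+](=O)[O-])[C@H:4]1C` are C6-C7 and C5-C4. C5 and C6 are the two ends of the four-carbon chain of the first reactant, with the methoxymethyl group on C5. C7 and C4 are the two carbons of the double bond in the second reactant, with the nitro group on C7 and the methyl group on C4. On the way to the product, C2-C5 drops to a single bond, C6-C9 drops to a single bond, C7-C4 drops to a single bond and C9-C2 rises to a double bond. C5, C2, C9, C6, C7 and C4 then make up the six-membered ring of `COC[C@H]1C=CC[C@H]([N+](=O)[O-])[C@H]1C`.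

As drawn, from left to right, this step is a Diels-Alder reaction.

The saddle point and the minima on both sides were optimised at B3LYP-D3(BJ)/def2-SVP in the gas phase. At the saddle point the reacting atoms form a ring of six atoms, and the arrangement is exo. Each of B3LYP/def2-SVP and PBE0-D3(BJ)/def2-TZVP enters as a single point on those geometries. The discussion concerns these three levels and this one saddle point, and it ranks none of them. How far apart do the barriers lie from one level to the next? And what becomes of the reaction energy?

What follows is electronic energy at B3LYP-D3(BJ)/def2-SVP in the gas phase, with each barrier counted from the separated molecules, wherever nothing else is named. The differences come before the barriers themselves. In electronic energy in the gas phase, the change from B3LYP-D3(BJ)/def2-SVP to B3LYP/def2-SVP//B3LYP-D3(BJ)/def2-SVP raises the barrier, counted from the separated molecules, by 12.0 kcal/mol. For the second single point, in electronic energy in the gas phase, the change from B3LYP-D3(BJ)/def2-SVP to PBE0-D3(BJ)/def2-TZVP//B3LYP-D3(BJ)/def2-SVP raises the barrier, counted from the separated molecules, by 2.7 kcal/mol.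

For the barriers themselves, one set of structures, the saddle point and the minima on both sides as optimised at B3LYP-D3(BJ)/def2-SVP, gives a barrier in electronic energy above the separated molecules in the gas phase of 8.5 kcal/mol at B3LYP-D3(BJ)/def2-SVP, 20.5 kcal/mol at B3LYP/def2-SVP and 11.2 kcal/mol at PBE0-D3(BJ)/def2-TZVP.

The reaction energies take the same three levels in the same order. Across the whole step, the optimisation level yields a reaction energy of -47.7 kcal/mol at B3LYP-D3(BJ)/def2-SVP in the gas phase, in electronic energy, between the separate, relaxed molecules of the two sides. The first single point brings a reaction energy of -36.5 kcal/mol at B3LYP/def2-SVP//B3LYP-D3(BJ)/def2-SVP in the gas phase, in electronic energy, between the separate, relaxed molecules of the two sides. The remaining one brings a reaction energy of -49.3 kcal/mol at PBE0-D3(BJ)/def2-TZVP//B3LYP-D3(BJ)/def2-SVP in the gas phase, in electronic energy, between the separate, relaxed molecules of the two sides.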